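Start with what you can read off the drawing, before any thought of mechanism. The molecule, with its atoms labelled, is `CN(C)C(=O)[C:9]1=[CH:2][C@@H:1](C)[C:4](=[O:3])[CH2:8]1`. What sits on the carbonyl carbon? C4 carries O3 as its carbonyl oxygen, and its two ring neighbours are C1 and C8. C1 bears a methyl group and one hydrogen. C8 is a plain methylene. Next to C8 stands C9, which carries the dimethylamide group. C9 is joined by a double bond to C2, and C2 bears one hydrogen and links on to C1. The ring has five atoms.

Now the whole step as drawn: `CN(C)C(=O)[C:9]1=[CH:2][C@@H:1](C)[C:4](=[O:3])[CH2:8]1>>CN(C)C(=O)[C:9](/[CH:2]=[CH:1]/C)=[CH2:8].[C-:4]#[O+:3]`. The step drawn here, read from left to right, is a cheletropic loss of carbon monoxide from a cyclic ketone to a diene. Which bonds have to go? C1-C4 breaks, and C8-C4 breaks. C4 and O3 leave as `[C-:4]#[O+:3]`, and C4-O3 is drawn double on the left and triple on the right. What remains of the ring? The atoms C8, C9, C2 and C1 stay behind as the diene `[CH2:8]=[C:9](/[CH:2]=[CH:1]/C)C(=O)N(C)C`. C1-C2 rises to a double bond, C9-C8 rises to a double bond, and C2-C9 drops to a single bond. The dimethylamide group stays on C9, and the methyl group stays on C1.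

What would you say from these structures alone? One would expect a single concerted transition state with no intermediate, one stage from reactant to product. The forecaster pictured the diene forming suprafacially as carbon monoxide left along the axis of the ring. How high should the climb be? The forecaster reasoned that two strong carbon-carbon bonds had to stretch at the saddle point. It expected the forming diene and the new triple bond to pay back only part of that cost there. The forecaster thought that the amide group on C9 and the methyl group on C1 would help a little. It guessed a barrier slightly below the value for the unsubstituted ring. What about the two breaking bonds? The forecaster reasoned that C1 was a secondary carbon and would be the more easily loosened partner. C8 was expected to end as a terminal alkene carbon. The forecaster expected C1-C4 to stretch first and C8-C4 to follow. And where on the path should the saddle point lie? The forecaster pictured both bonds lengthened there with carbon monoxide not yet free. It expected that transition state to be central along the path.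

Now walk the path, and fix the terms before you set out. Barriers are counted from the minimum at the reactant end of the path; unless something else is named they are given in electronic energy, in the gas phase, at B3LYP-D3(BJ)/def2-SVP. Bond orders are Wiberg bond orders in the IAO basis. You have two things to read for each breaking bond at every stop, its length and its bond order, and the energy comes with them.

Begin low on the climb and look at the two breaking bonds. At 2% of the stretch of the path in which the bonds change the electronic energy at B3LYP-D3(BJ)/def2-SVP in the gas phase is 17.7 kcal/mol above the minimum at the reactant end of the path, with C1-C4 at 1.62 Å (bond order 0.88), C8-C4 at 1.55 Å (0.93).

Where does the transition state lie? The transition state comes at 56% of the stretch of the path in which the bonds change. Read the same two bonds at the top. At 56% of the stretch of the path in which the bonds change the electronic energy at B3LYP-D3(BJ)/def2-SVP in the gas phase is 50.0 kcal/mol above the minimum at the reactant end of the path, with C1-C4 at 2.24 Å (bond order 0.33), C8-C4 at 2.03 Å (0.45). On the position of this saddle point, the blind forecast that the transition state would be central holds: judged by how far the bond changes have come, the transition state is central.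

Now the height. The climb to the saddle point comes out as a 50.0 kcal/mol barrier in electronic energy above the minimum at the reactant end of the path at B3LYP-D3(BJ)/def2-SVP in the gas phase. Beside it stands a 52.2 kcal/mol barrier in electronic energy above the minimum at the reactant end of the path at ωB97M-V/def2-TZVP//B3LYP-D3(BJ)/def2-SVP in the gas phase. The blind forecast of 48.0 kcal/mol for the barrier in electronic energy above the minimum at the reactant end of the path at B3LYP-D3(BJ)/def2-SVP in the gas phase lies 2.0 kcal/mol under the calculated value and counts as a hit.

And the shape of the whole path? The blind forecast that the path would run in one stage holds: along the path the bonds change in one stage.

Do the two breaking bonds change together or one after the other? C1-C4 is half changed at 46% of the stretch of the path in which the bonds change, and C8-C4 is half changed at 54% of that stretch. The blind forecast that C1-C4 would change before C8-C4 along the path has the numbers leaning in its favour: they put C1-C4 ahead, though not by enough on every measure for a firm call.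

Now cross the saddle point and look at the same two lengths and bond orders once more, at the last stop of the stretch. At 98% of the stretch of the path in which the bonds change the electronic energy at B3LYP-D3(BJ)/def2-SVP in the gas phase is 35.6 kcal/mol above the minimum at the reactant end of the path, with C1-C4 at 2.68 Å (bond order 0.05), C8-C4 at 2.64 Å (0.06). At 98% of that stretch the path is not yet at its end: the energy there lies 7.3 kcal/mol above the minimum at the product end of the path. The calculation gives a reaction energy in electronic energy between the minima at the two ends of the path at B3LYP-D3(BJ)/def2-SVP in the gas phase that comes to 28.3 kcal/mol.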